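`C1CCN([C:1]2=[CH:7][CH2:9]C[CH2:6]2)C1`

A: Start with the reactant as drawn. A pyrrolidine ring stands by its nitrogen on C1 of a five-membered carbon ring, and C1 carries a double bond to C7. C6 is the other ring neighbour of C1, and C9 is the ring neighbour of C7. C6 bears the named hydrogen H6, C9 bears the named hydrogen H9, and one unlabelled methylene links C6 and C9.

B: And the step itself?

A: As drawn, it runs `C1CCN([C:1]2=[CH:7][CH2:9]C[CH2:6]2)C1>>C1CCN([C:1]2=[CH:6]C[CH:9]=[CH:7]2)C1.[H][H]`. As drawn, from left to right, this step is a loss of dihydrogen from a five-membered ring (a 1,4-elimination across the ring).

B: Which bonds change?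

A: H6-H9 forms, while H6-C6 and C9-H9 break. C6-C1 rises to a double bond, C7-C9 rises to a double bond, and C1-C7 drops to a single bond. The ring keeps all five of its atoms, the nitrogen stays on C1, and the methylene stays between C6 and C9.

B: Where was the saddle point found?

A: The saddle point and the minima on both sides were optimised at B3LYP-D3(BJ)/def2-SVP in gas phase. Every other level here is a single point on those geometries.

B: Then three questions are open. How high is the saddle point, what does the step cost between separate molecules, and how far do these numbers differ from level to level?

A: Barriers are counted from the reactant at its lowest located minimum; unless something else is named they are given in electronic energy, in the gas phase, at B3LYP-D3(BJ)/def2-SVP. The calculation finds a barrier of 60.6 kcal/mol in electronic energy above the reactant at its lowest located minimum at B3LYP-D3(BJ)/def2-SVP in the gas phase. For the two sides it has a reaction energy of 33.3 kcal/mol in electronic energy between the separate, relaxed molecules of the two sides at B3LYP-D3(BJ)/def2-SVP in the gas phase.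

B: Change the basis set alone: what does B3LYP-D3(BJ)/def2-TZVP give?

A: On those geometries the step has a barrier of 60.9 kcal/mol in electronic energy above the reactant at its lowest located minimum at B3LYP-D3(BJ)/def2-TZVP//B3LYP-D3(BJ)/def2-SVP in the gas phase. For the two sides, it has a reaction energy of 30.4 kcal/mol in electronic energy between the separate, relaxed molecules of the two sides at B3LYP-D3(BJ)/def2-TZVP//B3LYP-D3(BJ)/def2-SVP in the gas phase. In electronic energy in the gas phase, the change from B3LYP-D3(BJ)/def2-SVP to B3LYP-D3(BJ)/def2-TZVP//B3LYP-D3(BJ)/def2-SVP moves the barrier, counted from the reactant at its lowest located minimum, by 0.4 kcal/mol, which counts as about the same.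

B: Now another functional on the original basis set: what comes of PBE0-D3(BJ)/def2-SVP?

A: On the same geometries the step shows a barrier of 61.2 kcal/mol in electronic energy above the reactant at its lowest located minimum at PBE0-D3(BJ)/def2-SVP//B3LYP-D3(BJ)/def2-SVP in the gas phase. The two sides come out with a reaction energy of 37.5 kcal/mol in electronic energy between the separate, relaxed molecules of the two sides at PBE0-D3(BJ)/def2-SVP//B3LYP-D3(BJ)/def2-SVP in the gas phase. In electronic energy in the gas phase, the change from B3LYP-D3(BJ)/def2-SVP to PBE0-D3(BJ)/def2-SVP//B3LYP-D3(BJ)/def2-SVP moves the barrier, counted from the reactant at its lowest located minimum, by 0.6 kcal/mol, which counts as about the same.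

B: And M06-2X/def2-TZVP?

A: Computed on the same structures, the step has a barrier of 65.9 kcal/mol in electronic energy above the reactant at its lowest located minimum at M06-2X/def2-TZVP//B3LYP-D3(BJ)/def2-SVP in the gas phase. Its two sides are separated by a reaction energy of 32.5 kcal/mol in electronic energy between the separate, relaxed molecules of the two sides at M06-2X/def2-TZVP//B3LYP-D3(BJ)/def2-SVP in the gas phase. In electronic energy in the gas phase, the change from B3LYP-D3(BJ)/def2-SVP to M06-2X/def2-TZVP//B3LYP-D3(BJ)/def2-SVP raises the barrier, counted from the reactant at its lowest located minimum, by 5.4 kcal/mol.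

B: That leaves one name with two basis sets. What does ωB97X-D/def2-SVP give?

A: The step carries a barrier of 66.4 kcal/mol in electronic energy above the reactant at its lowest located minimum at ωB97X-D/def2-SVP//B3LYP-D3(BJ)/def2-SVP in the gas phase. Between its two sides lies a reaction energy of 37.1 kcal/mol in electronic energy between the separate, relaxed molecules of the two sides at ωB97X-D/def2-SVP//B3LYP-D3(BJ)/def2-SVP in the gas phase. In electronic energy in the gas phase, the change from B3LYP-D3(BJ)/def2-SVP to ωB97X-D/def2-SVP//B3LYP-D3(BJ)/def2-SVP raises the barrier, counted from the reactant at its lowest located minimum, by 5.9 kcal/mol.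

B: And ωB97X-D/6-311+G(d,p)?

A: Here the calculation has a barrier of 66.6 kcal/mol in electronic energy above the reactant at its lowest located minimum at ωB97X-D/6-311+G(d,p)//B3LYP-D3(BJ)/def2-SVP in the gas phase. The two sides stand apart by a reaction energy of 35.2 kcal/mol in electronic energy between the separate, relaxed molecules of the two sides at ωB97X-D/6-311+G(d,p)//B3LYP-D3(BJ)/def2-SVP in the gas phase. In electronic energy in the gas phase, the change from B3LYP-D3(BJ)/def2-SVP to ωB97X-D/6-311+G(d,p)//B3LYP-D3(BJ)/def2-SVP raises the barrier, counted from the reactant at its lowest located minimum, by 6.0 kcal/mol.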